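Problem. An epoxide bearing an acetylmethyl side chain is drawn as rearranging in one step into an oxetane: `C[C:7](=O)[CH2:1][CH:3]1O[C:5]1(C)C>>C[C:7](=O)[CH:3]1O[C:5](C)(C)[CH2:1]1`. How high is the barrier of this step, and where on the path does its saddle point lie? The convention for the answer is this: unless something else is named, an energy here is an electronic energy at M06-2X/def2-TZVP on geometries from B3LYP-D3(BJ)/def2-SVP in the gas phase, and a barrier is counted from the minimum at the reactant end of the path.

Which bonds change? In the reactant C3 and C5 are the two carbon atoms of the three-membered ring, C1 is the methylene group on C3, and C7 is the carbonyl carbon on C1. The product has C1 between C3 and C5 in a four-membered ring, and C7 on C3. So C5-C3 breaks and C1-C7 breaks, while C5-C1 forms and C3-C7 forms. The reacting atoms C1, C3, C5 and C7 make up a ring of four atoms at the transition state.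

What would one expect of such a double shift? The forecaster reasoned that two sigma bonds would have to be given up before the new ones could pay back. It thought that the bent ring bond, the carbonyl group on C7 and the two methyl groups on C5 would each help somewhat, and it still expected a barrier beyond thermal reach. The forecaster pictured a roughly symmetric bridged geometry. In it C3-C7 should be stretched a little less than C5-C3.

How high is the climb? For this step the calculation gives a barrier of 96.1 kcal/mol in electronic energy above the minimum at the reactant end of the path at M06-2X/def2-TZVP//B3LYP-D3(BJ)/def2-SVP in the gas phase. The blind forecast of 63.0 kcal/mol for the barrier in electronic energy above the minimum at the reactant end of the path at M06-2X/def2-TZVP//B3LYP-D3(BJ)/def2-SVP in the gas phase came out 33.1 kcal/mol too low.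

What does the saddle point look like? The optimised structure has C5-C1 at 2.24 Å and C3-C7 at 1.56 Å and C5-C3 at 1.87 Å and C1-C7 at 1.59 Å at the transition state. On the migrating acetyl carbon: the forecast of 2.05 Å for C3-C7 came out 0.49 Å too long. For the ring bond, the forecast of 2.12 Å for C5-C3 came out 0.25 Å too long.

How far have the bonds come? Here charges are IAO charges and bond orders are Wiberg bond orders in the IAO basis, at B3LYP-D3(BJ)/def2-SVP. By that count C3-C7 has made 84% of its change in bond order at the transition state, and C5-C3 has made 64% of its change in bond order. For the other pair, C5-C1 has made 26% of its change in bond order, and C1-C7 has made 19% of its change in bond order. As for the sequence, along the path C5-C3 changes before C5-C1, and along the path C3-C7 changes before C1-C7.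

Where does the saddle point lie? On average the four forming and breaking bonds stand at 48% of their change in bond order at the transition state, and the saddle point is central.

Answer: a barrier of 96.1 kcal/mol in electronic energy above the minimum at the reactant end of the path at M06-2X/def2-TZVP//B3LYP-D3(BJ)/def2-SVP in the gas phase; a central transition state.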